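The bonds made and broken in `C/[N:7]=[CH:1]/[C:8](Br)=[N+:4]=[N-:5]>>C[n:7]1[cH:1][c:8](Br)[n:4][n:5]1` amount to one new bond, N7-N5. As drawn, from left to right, this step is a ring closure of an alpha-diazoimine to a 1,2,3-triazole. The reactant is an open chain that runs from N7 through C1 and C8 to N4 and N5. N7 carries a methyl group and is drawn with a double bond to C1, which bears one hydrogen. C1-C8 is drawn as a single bond. C8 carries a bromine atom and is joined by a double bond to N4. N4 bears the formal positive charge and N5, the terminal atom of the diazo group, the formal negative charge. No bond of the chain is lost on the product side. The new bond joins N5 to N7 and closes the ring. The triazole is a neutral five-membered ring of three nitrogen atoms and two carbon atoms. Both levels are run on one set of geometries, from B3LYP-D3(BJ)/def2-SVP; the comparison is of electronic energies in the gas phase; each reaction energy is taken between the reactant and the product, each at its lowest located minimum. For this step the calculation gives a reaction energy of -28.5 kcal/mol at M06-2X/def2-TZVP and of -30.3 kcal/mol at ωB97M-V/def2-TZVP, a shift of -1.8 kcal/mol. Within the class, over 92 counted steps, shifts run from -2.9 kcal/mol to -1.8 kcal/mol in eight cases of ten, with a median of -2.4 kcal/mol; among those counted, this step lies at the upper end of that span. As to a further step of the class, take 2.4 kcal/mol off its reaction energy at M06-2X/def2-TZVP to estimate the one at ωB97M-V/def2-TZVP, usually to within 0.6 kcal/mol, as far as that span reaches from the median; the margin tells how well the one level can stand in for the other in this class, not how accurate either is. For this step the rule yields -28.5 kcal/mol less 2.4 kcal/mol, that is -30.9 kcal/mol; the calculation at ωB97M-V/def2-TZVP has -30.3 kcal/mol, 0.6 kcal/mol away, inside the margin.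

How often such an estimate holds was counted on some computed cases of the class; for further cases it may hold less often.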